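What the forecaster could see was the drawing of the step, the bonds that change, the level and the medium; what it could not see was any number from the calculation. The drawing is this: `CC[N+:3](=[CH2:2])[O-:8].O=[N+]([O-])[C:7]1=[CH:5]CCC1>>CC[N:3]1[CH2:2][C@:7]2([N+](=O)[O-])CCC[C@@H:5]2[O:8]1`. As drawn, from left to right, this step is a 1,3-dipolar cycloaddition of a nitrone to an alkene. The ring that holds the reacting double bond sits under the dipole's middle atom, and the group on that ring's reacting carbon points away from that atom. Partner A is `[CH2:2]=[N+:3]([O-:8])CC`, which bears C2, N3 and O8, and partner B is `O=[N+]([O-])[C:7]1=[CH:5]CCC1`, which bears C5 and C7.

On the drawing, N3 carries an ethyl group and a formal positive charge. It is joined to the negatively charged O8 and double-bonded to the methylene end C2. In partner B the double bond joins C5 and C7 inside a carbon ring of five atoms. C7 also carries the nitro group, and C5 carries a hydrogen. Two bonds form, C2-C7 and O8-C5. C2-N3 drops to a single bond, and C7-C5 drops to a single bond. The product ring holds C2, N3, O8, C5 and C7, and it shares C7-C5 with the carbon ring.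

The forecaster reasoned that the nitro group would pull electron density out of the double bond and leave C5 as the electron-poor end. It reasoned that O8 would be the nucleophilic end of partner A and C2 its electrophilic end. The forecaster inferred a transition state with O8-C5 noticeably shorter than C2-C7. It guessed a figure for each of these two lengths. The forecaster thought the nitro group should lower the barrier relative to an alkene without such a group. It argued that C7 would add cost because it would have to become a fully substituted carbon at a ring fusion. It reasoned that the ring alkene would be less flexible than an open one. It expected the loss of the nitrone's conjugation to add to the cost as well. From the balance of these gains and costs it guessed a figure for the barrier above the complex of the two partners. The transition state should sit roughly midway along the path.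

Now the calculation takes over. In it, the path runs in one stage, and the saddle point has a single imaginary frequency of 399i cm-1. For the energies, the level is ωB97M-V/def2-TZVP//B3LYP-D3(BJ)/def2-SVP in the gas phase, the energies are given in electronic energy with zero-point energy and a barrier is counted from the complex of the two partners, unless something else is named. The computed step has a barrier of 15.4 kcal/mol in electronic energy with zero-point energy above the complex of the two partners at ωB97M-V/def2-TZVP//B3LYP-D3(BJ)/def2-SVP in the gas phase. The blind forecast of 14.0 kcal/mol for the barrier in electronic energy with zero-point energy above the complex of the two partners at ωB97M-V/def2-TZVP//B3LYP-D3(BJ)/def2-SVP in the gas phase came out 1.4 kcal/mol too low, which counts as a hit. Past the saddle point comes a reaction energy of -22.4 kcal/mol in electronic energy with zero-point energy between the minima at the two ends of the path at ωB97M-V/def2-TZVP//B3LYP-D3(BJ)/def2-SVP in the gas phase.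

What does each partner pay to reach its shape at the saddle point? The electronic distortion energy of partner B at B3LYP-D3(BJ)/def2-SVP in the gas phase, 14.8 kcal/mol, is larger than that of partner A, 11.2 kcal/mol. Against that distortion stands an electronic interaction energy of -24.4 kcal/mol between the two distorted partners at the transition state at B3LYP-D3(BJ)/def2-SVP in the gas phase. Among the frontier orbitals, the gap from the HOMO of partner B to the LUMO of partner A at B3LYP-D3(BJ)/def2-SVP, 7.0 eV, is larger than the gap from the HOMO of partner A to the LUMO of partner B at B3LYP-D3(BJ)/def2-SVP, 3.7 eV.

Now the geometry of the saddle point. On the carbon side the optimised structure has a C2-C7 distance of 2.28 Å at the transition state. The forecast of 2.35 Å for C2-C7 came out 0.07 Å too long, which counts as a hit. On the oxygen side it has an O8-C5 distance of 1.89 Å. The forecast of 2.00 Å for O8-C5 came out 0.11 Å too long, which counts as a hit. For comparison, the product has a C2-C7 distance of 1.54 Å at the product end of the path and an O8-C5 distance of 1.43 Å.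

How far have the bonds come? Here, by bond order is meant the Wiberg bond order in the IAO basis, by charge the IAO charge, at B3LYP-D3(BJ)/def2-SVP. The two new bonds stand at C2-C7 with a bond order of 0.32 at the transition state and O8-C5 with a bond order of 0.48. The bonds present from the start show C2-N3 with a bond order of 1.45, C7-C5 with a bond order of 1.31 and N3-O8 with a bond order of 1.15. C2-C7 has made 32% of its change in bond order, and O8-C5 has made 50% of its change in bond order. The two forming bonds have made 41% of their change in bond order on average. The blind forecast that the transition state would be central holds: this is a central transition state.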